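A: The forecaster thought this drawing would read simply. The drawing is `Clc1ccc([C:10]2=[CH:6][CH2:3][CH:8]=[CH:7][CH2:11]2)cc1>>Clc1ccc(-[c:10]2[cH:6][cH:3][cH:8][cH:7][cH:11]2)cc1.[H][H]`.

B: Walk me through the atoms.

A: The ring has six atoms. C3 and C11 each carry two hydrogens as drawn, and each of them sits between the two ring double bonds, C6-C10 and C7-C8. C10 carries the chlorophenyl ring. H3-C3 and C11-H11 break, and H3-H11 forms. As drawn, from left to right, this step is a loss of dihydrogen from a cyclohexa-1,4-diene to an arene.

B: What should the ring do, in that reading?

A: The forecaster reasoned that H3 and H11 would leave C3 and C11 in one motion. It thought the two hydrogens would approach each other as both carbon-hydrogen bonds stretched. The ring electrons were expected to reorganise into the sextet of the new arene in that same motion.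

B: And the cost of all that?

A: The forecaster argued that two carbon-hydrogen bonds would have to break at once, and mistook them for strong ones, though both are doubly allylic and so weak for carbon-hydrogen bonds. It reasoned that the new ring would pay back only part of that cost at the top of the climb. The forecaster judged that the chlorophenyl group would lower the barrier only marginally.

B: Where on the path should the top lie?

A: The forecaster expected a step that releases only a modest amount of energy overall. It reasoned that such a balance would keep the saddle point near the middle of the path. Each carbon-hydrogen bond was expected to stretch by the same amount, and the hydrogen-hydrogen distance should stay somewhat longer than in free dihydrogen.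

B: Then to the computed geometry. Start with the pair of hydrogens.

A: The path ends with H3-H11 at 0.76 Å at the product end of the path. The computed climb passes through H3-H11 at 1.03 Å at the transition state. The forecast of 1.00 Å for H3-H11 was 0.03 Å too short, which counts as a hit.

B: And the carbon side?

A: The path opens with H3-C3 at 1.11 Å at the reactant end of the path. The stretched geometry has H3-C3 at 1.50 Å at the transition state. The forecast of 1.44 Å for H3-C3 was 0.06 Å too short, which counts as a hit.

B: What about the other carbon?

A: H3-C3 at the transition state, 1.50 Å, and C11-H11, 1.50 Å, are about the same.

B: How far have the bonds come in electronic terms?

A: Charges are IAO charges and bond orders are Wiberg bond orders in the IAO basis, at B3LYP-D3(BJ)/def2-SVP. The calculation has an H3-H11 bond order of 0.42 at the transition state, with an H3-C3 bond order of 0.46 and a C11-H11 bond order of 0.46.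

B: What of the ring around them?

A: The two drawn double bonds carry a C6-C10 bond order of 1.63 and a C7-C8 bond order of 1.70. Two of the drawn single bonds carry a C3-C6 bond order of 1.20 and a C10-C11 bond order of 1.15.

B: And the charge on a departing hydrogen?

A: The calculation pairs H3 with a charge of 0.14 e at the reactant end of the path with H3 with a charge of 0.03 e at the transition state.

B: Put the progress of the three bonds side by side.

A: H3-H11 has made 42% of its change in bond order. H3-C3 has made 51% of its change in bond order. C11-H11 has made 50% of its change in bond order. The three forming and breaking bonds have made 48% of their change in bond order on average. The blind forecast that the transition state would be central holds: the saddle point is central.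

B: Does the path pause anywhere on the way?

A: The path runs in one stage, and along the path H3-C3 and C11-H11 change together. The computed structure also has a synchronicity of 0.94 at the transition state.

B: Now the energy. How high is the climb?

A: Energies are given in electronic energy at ωB97M-V/def2-TZVP//B3LYP-D3(BJ)/def2-SVP in the gas phase, unless something else is named, and a barrier is counted from the minimum at the reactant end of the path. Overall the step comes with a reaction energy in electronic energy between the minima at the two ends of the path at ωB97M-V/def2-TZVP//B3LYP-D3(BJ)/def2-SVP in the gas phase that comes to -0.6 kcal/mol. The climb comes out as a barrier of 49.2 kcal/mol in electronic energy above the minimum at the reactant end of the path at ωB97M-V/def2-TZVP//B3LYP-D3(BJ)/def2-SVP in the gas phase. The blind forecast of 44.0 kcal/mol for the barrier in electronic energy above the minimum at the reactant end of the path at ωB97M-V/def2-TZVP//B3LYP-D3(BJ)/def2-SVP in the gas phase was 5.2 kcal/mol too low.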